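`N#C[C:2]#[N+:7][O-:4].C[C:9]1=[CH:8]CCC1=O`

Two new bonds have to be made: C2-C9 forms between the two molecules, and O4-C8 forms between them as well. No bond breaks: in the same step, C2-N7 drops to a double bond and C9-C8 drops to a single bond. The whole change is `N#C[C:2]#[N+:7][O-:4].C[C:9]1=[CH:8]CCC1=O>>C[C@:9]12C(=O)CC[C@H:8]1[O:4][N:7]=[C:2]2C#N`.

One molecule is `N#C[C:2]#[N+:7][O-:4]`, a chain of five heavy atoms. C2 carries a cyano group and is triple-bonded to N7, and N7 is bonded to O4 at the end of the chain. N7 bears a formal positive charge and O4 a formal negative charge. C2 has no substituent other than the cyano group.

The other molecule is `C[C:9]1=[CH:8]CCC1=O`, a five-membered ring ketone with one ring double bond, between C9 and C8. C9 carries a methyl group and is bonded directly to the carbonyl carbon. C8 carries one hydrogen and is bonded to a ring methylene, which is joined through a second methylene to the carbonyl carbon.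

The product is `C[C@:9]12C(=O)CC[C@H:8]1[O:4][N:7]=[C:2]2C#N`. The atoms C2, N7, O4, C8 and C9 make up a new five-membered ring, in which the oxygen and the nitrogen are bonded to each other. This ring shares C9 and C8 with the original carbocycle, so the product is a bicycle of two fused five-membered rings. The cyano group stays on C2, in the new ring. The methyl group stays on C9, which now bears four carbons: the methyl carbon, the carbonyl carbon, C8 and C2. The carbonyl group stays in the carbocycle, next to C9. C8 keeps its hydrogen and its methylene neighbour and now carries O4. The product as drawn has no formal charge on N7 or O4, and its two stereocentres are C9 and C8.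

A card of this reaction's class is counted over 34 reactions that we have computed ourselves, each with a path that joins its two ends; each is, as drawn, a 1,3-dipolar cycloaddition of a nitrile oxide to an alkene; all of them pair a nitrile oxide with a cyclic enone, and have 10 to 12 non-hydrogen atoms in all. At ωB97M-V/def2-TZVP//B3LYP-D3(BJ)/def2-SVP in the gas phase, all energies are electronic; a barrier counts from the separated molecules. The card's barriers have a median of 12.2 kcal/mol; eight of ten lie between 8.8 kcal/mol and 15.0 kcal/mol. The card's test on itself: each member is left out in turn and given the median of the others; the mean absolute error is 2.3 kcal/mol, and 41% of the estimates lie within two kcal/mol. This reaction's own estimate, made without it, is 12.0 kcal/mol. Its calculated barrier is 14.0 kcal/mol. Against the card's middle eight tenths this barrier lies inside the span. The estimate came out 2.0 kcal/mol too low, a miss about as large as the card's mean error of 2.3 kcal/mol. At the saddle point, for C2-C9 the card's middle eight tenths run from 2.11 Å to 2.26 Å, the card's estimate is 2.21 Å, the calculated length 2.23 Å; for O4-C8 the card's middle eight tenths run from 2.16 Å to 2.56 Å, the card's estimate is 2.31 Å, the calculated length 2.30 Å. By how far its bonds have changed, this is an early transition state.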